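The forecaster saw the drawn structures, the list of changing bonds and the question; it saw no geometry and no energy. The reactant is `C#[C:6][C:7](=C)/[N:3]=[CH:8]/C`, and the products are `C=[C:7]=[N+:3]=[C-:8]C` and `C#[CH:6]`. Read off these drawings, C8-H8 breaks, C6-H8 forms and C7-C6 breaks. In the reactant C8 bears a methyl group and H8, N3 joins C8 to C7, and C7 bears a terminal methylene group as well as C6 of the ethynyl group. In the nitrogen-containing product N3 is drawn with a positive formal charge and C8 with a negative one. The reacting atoms H8, C8, N3, C7 and C6 make up a ring of five atoms.

The forecaster reasoned that a ring of this size is an awkward frame for handing a hydrogen to a carbon of a triple bond. It thought the bond between the vinyl carbon and the alkyne carbon a strong one. The charged product was thought to be much poorer in stability than the reactant, and the forecaster judged that neither the methyl group nor the methylene group would help much. The forecaster concluded that the transition state should be late. It expected the carbon-carbon bond to be largely gone there, and it expected the bond from C8 to the hydrogen to be considerably stretched. The barrier should, in the forecaster's view, lie well above ordinary pericyclic values, since a strong bond would have to be given up and charges would have to be separated without a medium to support them.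

The energies are electronic energies at B3LYP-D3/TZVP in the gas phase, each side as the set optimised it, each molecule on its own: the energies and the saddle point come from the RGD1 data set, which assigned the saddle point to this reaction with a trained classifier and reports no path followed from it at a DFT level. Ours are the bond orders (Wiberg, IAO basis) and the IAO charges, at B3LYP-D3(BJ)/def2-SVP on the set's geometries.

The geometry of the ring comes before the energies. In the optimised saddle point one finds C8-H8 at 2.01 Å at the transition state. For this distance, the forecast of 1.45 Å for C8-H8 came out 0.56 Å too short. The hydrogen's other contact belongs beside it: C8-H8 at the transition state, 2.01 Å, is longer than C6-H8, 1.11 Å. The carbon-carbon bond of the ring appears as C7-C6 at 2.08 Å at the transition state. The forecast of 2.20 Å for C7-C6 came out 0.12 Å too long, which counts as a hit.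

The bond orders describe the same picture in another currency. They show C6-H8 with a bond order of 0.82 and C7-C6 with a bond order of 0.32. The ring also holds C7-N3 with a bond order of 1.49. Expressed as shares of each bond's change, C8-H8 stands at 87% of its change in bond order, and C7-C6 stands at 70% of its change in bond order. Over the whole set, the three forming and breaking bonds have made 81% of their change in bond order on average. As to where the saddle point stands between the two sides, the blind forecast that the transition state would be late holds: the saddle point is late.

The energies remain. The fragmentation has a reaction energy of 65.2 kcal/mol. For the back reaction the calculation gives a 7.2 kcal/mol reverse barrier above the separate products. The forward direction has a 72.4 kcal/mol barrier above the reactant. On that height, the blind forecast of 62.0 kcal/mol for the barrier came out 10.4 kcal/mol too low.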